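Take the step as drawn, `CC(C)[C:4](C)=[O+:9][BH3-:3]>>CC(C)[C@@H:4](C)[O:9][BH2:3]`, and read the groups on the reacting atoms: C4 carries a methyl group and an isopropyl group, O9 is bonded to both C4 and B3, and B3 carries three hydrogens, one of them named H3. As drawn, from left to right, this step is a hydride shift from boron to carbon in the Lewis adduct of a borane and a carbonyl compound. The reactant is one molecule, `[BH3-:3][O+:9]=[C:4](C)C(C)C`, with boron and oxygen already joined. Its formal charges stand on two neighbouring atoms, plus on O9 and minus on B3. C4 is doubly bonded to O9 and has three groups around it, none of them a hydrogen. The isopropyl group is attached through its branching carbon, which holds one hydrogen and two methyl groups; that carbon and the methyl group on C4 are the next neighbours of the reacting centre, and no bond of theirs changes. Two of the hydrogens on B3 bear no label, and they stay on boron. B3 and C4 are not bonded to each other; each is bonded to O9, so the hydrogen that changes partner starts on one neighbour of O9 and ends on the other. The B3-H3 bond breaks, H3-C4 forms, and C4-O9 drops to a single bond. In the product, `[BH2:3][O:9][C@H:4](C)C(C)C`, C4 bears four different groups and is drawn with a fixed handedness, O9 and B3 carry no formal charge, and B3 bears two hydrogens. B3LYP-D3(BJ)/def2-SVP, gas phase, for energies, geometries and harmonic frequencies alike; in this class one molecule passes through the saddle point, and both barriers count from the reactant at its lowest located minimum. Added here is the change in zero-point energy, the energy that a molecule's vibrations keep even at absolute zero. In electronic energy 17.4 kcal/mol, with zero-point energy 16.3 kcal/mol: this reaction's correction comes to -1.1 kcal/mol. Four in five of 177 counted reactions of the class show a correction from -1.2 kcal/mol to -0.7 kcal/mol, median -0.9 kcal/mol. For a further reaction of the class: its electronic barrier less 0.9 kcal/mol, margin 0.3 kcal/mol: enough in at least four of five counted reactions. Here: 17.4 kcal/mol less 0.9 kcal/mol leaves 16.5 kcal/mol, against 16.3 kcal/mol computed: 0.2 kcal/mol apart, inside the margin.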